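What changes in this step, atom by atom, and how far does its barrier depend on the kind of calculation?

Look at the groups on the reacting atoms in `CO[B:2](OC)[CH2:7][C:5](C(C)C)=[O:3]>>CO[B:2](OC)[O:3][C:5](C(C)C)=[CH2:7]`: two methoxy groups sit on B2, an isopropyl group sits on C5, and C7 carries two hydrogens. The step drawn here, read from left to right, is a 1,3-shift of boron from carbon to oxygen in an alpha-boryl ketone.

In the reactant, B2 has three neighbours: the oxygens of its two methoxy groups and the methylene carbon C7. C7 stands between B2 and the carbonyl carbon C5. C5 is joined to C7, to O3 by a double bond, and to the central carbon of the isopropyl group, a carbon bearing two methyl groups and one hydrogen. O3 has C5 as its one neighbour. The four reacting atoms therefore form an open chain, B2, C7, C5, O3, with boron at one end and oxygen at the other, and B2 and O3 share no bond in the drawing. No atom carries a formal charge.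

Four bonds change. B2-O3 forms. B2-C7 breaks. C7-C5 rises to a double bond, and C5-O3 drops to a single bond. The two methoxy groups stay on B2, the isopropyl group stays on C5, and the two hydrogens stay on C7. No atom enters or leaves, so reactant and product are isomers.

What is new in the product is this: B2 now bears three oxygens, O3 links boron to carbon, and C7 is a methylene end, double-bonded to C5.

Geometries from B3LYP-D3(BJ)/def2-SVP; on them electronic energies in the gas phase, barriers from the reactant at its lowest located minimum. +0.8 kcal/mol: by so much this step's barrier moves from M06-2X/def2-TZVP, 25.9 kcal/mol, to ωB97M-V/def2-TZVP, 26.7 kcal/mol. The class's own record, 50 steps computed alike: a median move of +0.5 kcal/mol, eight of ten from +0.1 kcal/mol to +1.0 kcal/mol: this step lies inside that span. The class's median move, +0.5 kcal/mol, is small: what counts on a next step of this class computed alike is the allowance: the barrier at M06-2X/def2-TZVP with the median added came within 0.5 kcal/mol of the barrier at ωB97M-V/def2-TZVP in eight of ten or more of these steps. On this step itself 25.9 kcal/mol with the median added gives 26.4 kcal/mol, 0.3 kcal/mol from the 26.7 kcal/mol at ωB97M-V/def2-TZVP: within that allowance; with nothing added the two barriers lie 0.8 kcal/mol apart; this step is one of the 50 steps counted.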